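`CC(C)(C)[C:8]#[N+:3][CH2-:4].C/[CH:6]=[CH:9]\C=O>>CC(C)(C)[C:8]1=[N:3][CH2:4][C@@H:6](C)[C@H:9]1C=O`

`O=[N+]([O-])c1ccc([C:8]#[N+:3][CH2-:4])cc1.C/[CH:6]=[CH:9]\C=O>>C[C@@H:6]1[CH2:4][N:3]=[C:8](c2ccc([N+](=O)[O-])cc2)[C@@H:9]1C=O`

One class holds both reactions shown: taken from left to right as drawn, either one is a 1,3-dipolar cycloaddition of a nitrile ylide to an alkene.

Both reactions use the same alkene and the same three-atom core in the ylide. On the left-hand side of each stand two molecules. One is the alkene, with a methyl group on C6, an aldehyde group on C9 and the double bond C9-C6 between them. The other is the nitrile ylide: C8 carries a triple bond to the positively charged N3, and N3 is bonded to C4, a methylene end with a negative charge. On the right-hand side of each stands one molecule, a five-membered ring made of C8, N3, C4, C6 and C9. Two bonds form, C8-C9 and C4-C6. C9-C6 drops to a single bond. The triple bond of the ylide is gone, and a carbon-nitrogen double bond stands in the ring in its place. The formal charges on N3 and C4 are gone as well. The one group changed is the substituent on C8: a tert-butyl group in the tert-butyl member, a 4-nitrophenyl group in the 4-nitrophenyl member. On the left-hand side it sits on C8, an atom whose bonds change, and on the right-hand side it sits on that same atom, now a ring atom bonded to C9 and N3. In the 4-nitrophenyl member the nitro group stands further off, on the benzene ring carbon opposite the one bonded to C8.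

Structures are not part of the comparison: reactants and products are the gas-phase ones in both media; one definition serves both members: right-hand side less left-hand side, taken between the separate, relaxed molecules of the two sides; the reaction energies compared are electronic ones, from the single level B3LYP-D3(BJ)/def2-SVP; reaction energies are ranked with their signs, the more negative being the lower, and not ranked at 1.0 kcal/mol or less apart.

In the gas phase, -66.3 kcal/mol is computed as the reaction energy of the tert-butyl member, -67.5 kcal/mol as that of the 4-nitrophenyl member; the two differ by 1.2 kcal/mol, with the 4-nitrophenyl member the lower.

Taken in a conductor-like polarizable continuum model of acetonitrile, the reaction energy is -66.0 kcal/mol in the tert-butyl member's case and -66.3 kcal/mol in the 4-nitrophenyl member's, 0.3 kcal/mol from each other: no lower member is named.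

Run the 4-nitrophenyl member's reaction forwards and the tert-butyl member's backwards, on paper: the energy of that exchange is the 4-nitrophenyl member's reaction energy less the tert-butyl member's.

The tert-butyl member's reaction energy shifts by +0.3 kcal/mol between the gas phase and the conductor-like model of acetonitrile; the 4-nitrophenyl member's shifts by +1.2 kcal/mol; the difference reads -1.2 kcal/mol in the gas phase and -0.3 kcal/mol in the conductor-like model of acetonitrile and so changes by 0.9 kcal/mol.

The count for this class covers 328 pairs built from 315 reactions: the median shift of a reaction energy is 0.5 kcal/mol in size, the median change of a difference 0.4 kcal/mol; eight in ten differences change by 0.7 kcal/mol or less; ranking is possible in the gas phase for 225 pairs: in the conductor-like model of acetonitrile the ranking comes out the same in 216, opposite in none, too close to call in 9; this pair was itself counted for the class.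

Given a further pair from this class, carry the difference in the gas phase over unchanged; eight times out of ten the difference in the conductor-like model of acetonitrile lies within 0.7 kcal/mol of that; the lower member stays the lower in 216 of 225 pairs that can be ranked; a difference changes by 0.4 kcal/mol in the median, a reaction energy on its own shifts by 0.5 kcal/mol: more, though not twice as much; the counts compare one setting with the other and give no verdict on the continuum model.

Held against that rule, this pair's difference changes by 0.9 kcal/mol, outside the rule's 0.7 kcal/mol; the 4-nitrophenyl member lies lower in the gas phase, while in the conductor-like model of acetonitrile no lower member can be named.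

How often such an estimate holds was counted on some computed cases of the class; for further cases it may hold less often.

With the geometries unchanged, a better level, ωB97M-V/def2-TZVP, gives gas-phase reaction energies of -74.9 kcal/mol for the tert-butyl member and -76.5 kcal/mol for the 4-nitrophenyl member.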